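Which bonds have to be made and broken, named by their atom labels, on the way from the two molecules to the one in `C[C:6](=[O:3])[CH:8]=[C:9]=[O:5].Brc1ccc([C:2]#[CH:1])cc1>>C[c:6]1[o:3][c:2](-c2ccc(Br)cc2)[cH:1][c:9](=[O:5])[cH:8]1`?

The step drawn here, read from left to right, is a [4+2] cycloaddition of an alpha-oxoketene with an alkyne to a 4H-pyran-4-one.

Two bonds form: O3-C2 and C9-C1. No bond is cut through and no atom leaves. The oxoketene `C[C:6](=[O:3])[CH:8]=[C:9]=[O:5]` is an open chain. Its ketone oxygen O3 is double-bonded to C6, which carries a methyl group. C8, bearing one hydrogen, links C6 to the ketene carbon C9, and C9 is double-bonded to both C8 and O5. The alkyne `Brc1ccc([C:2]#[CH:1])cc1` has a triple bond between C2 and C1; C2 carries a para-bromophenyl group and C1 carries one hydrogen. The new bond O3-C2 joins the ketone oxygen to the alkyne carbon that bears the aryl group, and the new bond C9-C1 joins the ketene carbon to the alkyne carbon that bears the hydrogen. The product `C[c:6]1[o:3][c:2](-c2ccc(Br)cc2)[cH:1][c:9](=[O:5])[cH:8]1` is a single six-membered ring, with O3, C2, C1, C9, C8 and C6 in that sequence round it. O5 stands on C9 outside the ring. Within the ring, O3-C6 drops to a single bond and C8-C9 drops to a single bond. C6-C8 rises to a double bond. C2-C1, triple in the alkyne, is a double bond in the product.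

Throughout this class two molecules become one; each reaction energy is the difference between the separate, relaxed molecules of the two sides: what the product side has, less what the reactant side has; energies, geometries and harmonic frequencies alike come from B3LYP-D3(BJ)/def2-SVP, gas phase; free energies are for ideal gases at 298.15 K, each species at 1 atm. A correction of +18.9 kcal/mol leads from this step's reaction energy of -63.9 kcal/mol in electronic energy to -45.0 kcal/mol in free energy. By itself the entropy term is +14.8 kcal/mol: of two molecules' translation and rotation only one molecule's is left in the product; zero-point energy and thermal enthalpy make up the other +4.1 kcal/mol of the correction. Over 22,021 computed steps of every class in which two molecules become one (up to 28 non-hydrogen atoms), the median of the corrections is +18.1 kcal/mol and four in five fall between +16.1 kcal/mol and +19.7 kcal/mol; where no class is known, add 18.1 kcal/mol to the electronic reaction energy and keep a margin of 2.0 kcal/mol. That count is mostly of cycloadditions, though, and a whole class of any kind can lie outside its margin, often at about 15 kcal/mol. Among 277 counted steps of this class the median correction is +18.8 kcal/mol; +17.5 kcal/mol to +20.1 kcal/mol holds four in five; this step's own correction lies inside that range. The finer rule puts the reaction energy in free energy of a further step of the class at its electronic reaction energy plus 18.8 kcal/mol, margin 1.3 kcal/mol, that range's farthest reach from its median; the two margins come from how far the corrections scatter; the error of the level itself is in neither. On this step, by the count of molecules alone, -63.9 kcal/mol plus 18.1 kcal/mol gives -45.8 kcal/mol, 0.8 kcal/mol from the computed -45.0 kcal/mol: inside the count's margin of 2.0 kcal/mol. By the class's rule the estimate is -63.9 kcal/mol plus 18.8 kcal/mol, or -45.1 kcal/mol: a gap of 0.1 kcal/mol to the computed -45.0 kcal/mol, inside that rule's margin of 1.3 kcal/mol; of the two the class's rule lands nearer.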